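Bonds to make and break, labels as in `CC[C:6](C)=[N+:4]=[N-:3].COC(=O)[CH:2]=[CH2:8]>>CC[C@:6]1(C)[N:4]=[N:3][C@@H:2](C(=O)OC)[CH2:8]1`: C6-C8 and N3-C2 have to be made, and no bond has to go entirely. As drawn, from left to right, this step is a 1,3-dipolar cycloaddition of a diazo compound to an alkene.

Start with the diazo partner, `CC[C:6](C)=[N+:4]=[N-:3]`. C6 is its carbon end and carries a methyl group and an ethyl group, with no hydrogen. C6 is double-bonded to N4, which has the formal plus charge; N4 is double-bonded to N3, the terminal nitrogen, which has the formal minus charge. The other partner, `[CH2:8]=[CH:2]C(=O)OC`, is the methyl ester of acrylic acid. C2 is its substituted alkene carbon, with one hydrogen and the ester group. C8 is the methylene end, joined to C2 by the double bond.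

The pairing to keep straight: the carbon end of the diazo chain joins the methylene end, C6 to C8, and the terminal nitrogen joins the ester-bearing carbon, N3 to C2. Two bonds form. C6-N4 drops to a single bond. C8-C2 drops to a single bond. The drawing shows N4-N3 double on both sides of the arrow. At the saddle point the reacting atoms form a ring of five atoms, with the ester carbonyl group s-cis to the reacting C8-C2 double bond.

What is new in `CC[C@@:6]1(C)[CH2:8][C@H:2](C(=O)OC)[N:3]=[N:4]1`: a five-membered ring of C6, N4, N3, C2 and C8, with the nitrogen-nitrogen double bond inside it and no formal charges. C6 now bears the methyl and ethyl groups between N4 and C8, C2 the ester group and its hydrogen between N3 and C8, and both are drawn as stereocentres.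

Geometries from B3LYP-D3(BJ)/def2-SVP; on them electronic energies in the gas phase, barriers from the complex of the two partners. Counted from the separated molecules this step's barrier at B3LYP-D3(BJ)/def2-SVP is 0.4 kcal/mol: the two first bind to a complex 7.7 kcal/mol below them, and it is from that complex that the climb to the saddle point starts; so the barriers here count from it. The depth of the complex is no sharp number here: in a double-zeta basis close partners borrow each other's basis functions, and that lowers both the complex and the transition state by a few kcal/mol against the separated molecules. 8.1 kcal/mol at B3LYP-D3(BJ)/def2-SVP, 9.3 kcal/mol at ωB97M-V/def2-TZVP: this step's barrier moves by +1.2 kcal/mol between the two. The class's own record, 674 steps computed alike: a median move of +2.0 kcal/mol, eight of ten from +1.0 kcal/mol to +3.0 kcal/mol: this step lies inside that span. Add the class's median to a barrier at B3LYP-D3(BJ)/def2-SVP: in eight of ten or more of these steps the sum lay within 1.0 kcal/mol of the barrier at ωB97M-V/def2-TZVP; on a next step of the class allow for as much. On this step itself 8.1 kcal/mol with the median added gives 10.1 kcal/mol, 0.8 kcal/mol from the 9.3 kcal/mol at ωB97M-V/def2-TZVP: within that allowance; with nothing added the two barriers lie 1.2 kcal/mol apart; this step is one of the 674 steps counted.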